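Which bonds have to break and which have to be made in the step `c1ccc(-[c:7]2[n:6][n:9][n:4](-c3ccco3)[n:8]2)cc1>>c1ccc([C:7]#[N+:8][N-:4]c2ccco2)cc1.[N:6]#[N:9]`, and how does this step stand within its class?

C7-N6 and N4-N9 have to break, while C7-N8 and N6-N9, whose atoms are already neighbours in the ring, end up drawn as triple bonds. As drawn, from left to right, this step is a loss of dinitrogen from a 2-substituted tetrazole to a nitrile imine.

The left side holds one molecule, `c1ccc(-[c:7]2[n:6][n:9][n:4](-c3ccco3)[n:8]2)cc1`. Its central ring has five members, one carbon and four nitrogens, and runs C7, N6, N9, N4, N8 before closing back onto C7. C7 carries a phenyl ring. N4 carries a furan ring, attached through the ring carbon next to the furan oxygen. N6, N9 and N8 carry no substituent.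

The right side holds two molecules. One is dinitrogen, `[N:6]#[N:9]`, made up of N6 and N9, the adjacent pair of ring nitrogens. The two broken bonds are the ones that tied this pair to the rest of the ring, one on each side of it. The other molecule is the nitrile imine `[C:7](#[N+:8][N-:4]c1ccco1)c1ccccc1`, an open chain of three atoms in the order C7, N8, N4. The phenyl ring stands at its C7 end and the furan ring at its N4 end. Formal charges appear in this chain, plus on the central N8 and minus on the terminal N4, whereas the left side is drawn with none.

All energies are electronic energies in the gas phase; reaction energies are differences between the separate, relaxed molecules of the two sides; one set of geometries, optimised at B3LYP-D3(BJ)/def2-SVP, serves both levels. At B3LYP-D3(BJ)/def2-SVP this step's reaction energy is 15.4 kcal/mol; at B3LYP-D3(BJ)/def2-TZVP it is 8.6 kcal/mol; the shift is -6.8 kcal/mol. Within the class, over 274 counted steps, the median shift is -7.1 kcal/mol, with eight of ten between -7.6 kcal/mol and -6.4 kcal/mol; among those counted, this step lies inside that span. With a further step of this class in hand, take 7.1 kcal/mol off its reaction energy at B3LYP-D3(BJ)/def2-SVP to estimate the one at B3LYP-D3(BJ)/def2-TZVP, give or take 0.7 kcal/mol, that span's farthest reach from its median; that margin is on the change of level alone. For this step the rule yields 15.4 kcal/mol less 7.1 kcal/mol, that is 8.3 kcal/mol, where B3LYP-D3(BJ)/def2-TZVP gives 8.6 kcal/mol; the difference, 0.3 kcal/mol, is inside the margin.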